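`Br[C:6]([CH:2]=[CH2:5])=[CH2:7].CC(C)(C)[C:9](c1ccccc1)=[S:1]`

A bromine atom sits on C6 of one molecule, and a tert-butyl group and a phenyl ring sit on C9 of the other: `Br[C:6]([CH:2]=[CH2:5])=[CH2:7].CC(C)(C)[C:9](c1ccccc1)=[S:1]>>CC(C)(C)[C@:9]1(c2ccccc2)[CH2:7][C:6](Br)=[CH:2][CH2:5][S:1]1`. As drawn, from left to right, this step is a hetero-Diels-Alder reaction of a diene with a thiocarbonyl compound.

What are the two molecules on the left? The diene `[CH2:5]=[CH:2][C:6](=[CH2:7])Br` is a chain of four carbons in the order C7, C6, C2, C5, with one hydrogen on C2. The thiocarbonyl compound `CC(C)(C)[C:9](=[S:1])c1ccccc1` is a thioketone, with its carbon-sulfur double bond between C9 and S1.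

What stands on the right? The product `CC(C)(C)[C@:9]1(c2ccccc2)[CH2:7][C:6](Br)=[CH:2][CH2:5][S:1]1` is one molecule built on a ring of six atoms, one sulfur and five carbons, in the order S1, C9, C7, C6, C2, C5. C9 now carries four different groups, and the drawing gives it one configuration.

Which bonds are new? Two bonds form, both between the two reactants. C7-C9 forms between a diene end and the thiocarbonyl carbon. C5-S1 forms between the other diene end and sulfur.

What becomes of the double bonds? No atom leaves its partner. C7-C6 drops to a single bond. C2-C5 drops to a single bond. C9-S1 drops to a single bond. C6-C2, single in the diene, rises to a double bond.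

What sits at the diene ends? C7 and C5 are methylene ends, each with two hydrogens. C7 is bonded directly to the bromine-bearing C6, whereas C2 stands between C5 and that carbon.

The comparison is of electronic energies in the gas phase; the geometries come from B3LYP-D3(BJ)/def2-SVP and stay the same at both levels; a reaction energy is the difference between the separate, relaxed molecules of the two sides. At B3LYP/def2-SVP this step's reaction energy is -24.0 kcal/mol; at B3LYP-D3(BJ)/def2-SVP it is -38.4 kcal/mol; that is a shift of -14.4 kcal/mol. Within the class, over 160 counted steps, shifts run from -14.2 kcal/mol to -7.9 kcal/mol in eight cases of ten, with a median of -11.5 kcal/mol; this step is among those counted and lies under that span. For a further step of this class, the estimate of the reaction energy at B3LYP-D3(BJ)/def2-SVP is the value at B3LYP/def2-SVP less 11.5 kcal/mol, usually to within 3.6 kcal/mol, that span's farthest reach from its median; the margin tells how well the one level can stand in for the other in this class, not how accurate either is. On this step: -24.0 kcal/mol less 11.5 kcal/mol gives -35.5 kcal/mol, where B3LYP-D3(BJ)/def2-SVP gives -38.4 kcal/mol, a gap of 2.9 kcal/mol, inside the margin; without the median shift the two values lie 14.4 kcal/mol apart; a step beyond the span's end nearer the median can still lie inside the margin, which is the span's longer side.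

How often such an estimate holds was counted on some computed cases of the class; for further cases it may hold less often.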